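Bonds that have to change in `C[C:5]1=[C:1](c2ccc(C(F)(F)F)cc2)[O:9][C:10](=[O:2])[C:8]1=[O:4]>>C[C:5]([C:1](c1ccc(C(F)(F)F)cc1)=[O:9])=[C:8]=[O:4].[C-:10]#[O+:2]`: O9-C10 and C10-C8 break, and no new bond forms. The step drawn here, read from left to right, is a loss of carbon monoxide from a furan-2,3-dione to an alpha-oxoketene.

The reactant `C[C:5]1=[C:1](c2ccc(C(F)(F)F)cc2)[O:9][C:10](=[O:2])[C:8]1=[O:4]` is a five-membered ring of C1, O9, C10, C8 and C5. O9 is the ring oxygen, bonded to C1 and to C10. C10 is a carbonyl carbon carrying O2, sitting between O9 and C8. C8 is a second carbonyl carbon, carrying O4 and bonded to C5. C5 and C1 share the one carbon-carbon double bond of the ring. C5 bears a methyl group; C1 bears a phenyl ring with a trifluoromethyl group para to the point of attachment. Neither C5 nor C1 carries a hydrogen.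

Two molecules come out of this. One is `[C-:10]#[O+:2]`, carbon monoxide, made of C10 and O2 alone: C10-O2 rises to a triple bond, with a formal negative charge on C10 and a formal positive charge on O2. The other is the open chain `C[C:5](=[C:8]=[O:4])[C:1](=[O:9])c1ccc(C(F)(F)F)cc1`. Note the changes there: O9-C1 rises to a double bond, which makes C1 a ketone carbon between the aryl ring and C5. C5-C1 drops to a single bond. C8-C5 rises to a double bond. C8 is now the ketene carbon, with two neighbours, C5 and O4, each joined to it by a double bond. C5 has three neighbours: the methyl carbon, C1 and C8.

All barriers rest on electronic energies from B3LYP-D3(BJ)/def2-SVP; the structures are the gas-phase ones throughout, and a solvent model is laid on them in single-point calculations; as its zero a barrier has the reactant at its lowest located minimum. In the gas phase this step's barrier is 35.0 kcal/mol; in a conductor-like polarizable continuum model of toluene it is 36.7 kcal/mol, and the shift is +1.7 kcal/mol. Taking the 368 counted steps of the class together, the median shift of the barrier is +1.7 kcal/mol; eight of ten lie between +0.9 kcal/mol and +2.0 kcal/mol; this step is one of the counted; it lies within that span. Should a further step of the class come up, the barrier in the gas phase plus 1.7 kcal/mol serves as the estimate of the one in the conductor-like model of toluene; that estimate has a margin of 0.8 kcal/mol (so far does the span reach from its median); the margin tells how well the one medium's barrier can stand in for the other's, nothing on the continuum model's accuracy. For the step at hand, 35.0 kcal/mol plus 1.7 kcal/mol gives 36.7 kcal/mol, the very value computed in the conductor-like model of toluene, to the tenth; without the 1.7 kcal/mol of the rule the gap is 1.7 kcal/mol.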